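Bonds to make in `CC(=O)O[C:1](CCC/[CH:8]=[CH:6]/[CH:4]=[CH2:5])=[CH2:3]>>CC(=O)O[C@@:1]12CCC[C@@H:8]1[CH:6]=[CH:4][CH2:5][CH2:3]2`: C5-C3 and C8-C1. No bond breaks here; everything else is a change of order. C3-C1 drops to a single bond, C6-C8 drops to a single bond, C5-C4 drops to a single bond, and C4-C6 rises to a double bond.

Note to self: read the substrate off the labels. C1 carries the acetoxy group through oxygen and is double-bonded to the methylene carbon C3, so C1 and C3 are the alkene. From C1 a chain of three methylene groups runs to C8. The atoms C8, C6, C4 and C5 are the diene, with C5 as its methylene end and C8 as the end that carries the chain. One molecule holds both partners, so this is an intramolecular Diels-Alder reaction. C5 goes to C3 and C8 goes to C1.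

Now walk round the new ring in the product: C1 to C3 to C5 to C4 to C6 to C8 and back to C1. The product as drawn has a six-membered ring with one double bond in it, and that double bond lies between C4 and C6. The second ring of the product is five-membered, made of the three methylene groups and the two fusion carbons. C8-C1 is the bond that both rings share. C1 is the fusion carbon with the acetoxy group, and C8 is the fusion carbon with one hydrogen. Both are stereocentres in the product as drawn. The ester group appears nowhere in the list of changing bonds. The saddle point between these two structures has the cis shape. How high is that saddle point?

Each number in a solvent rests on single points at the gas-phase geometries, in electronic energy at B3LYP-D3(BJ)/def2-SVP, and is set against the gas phase; the barrier is counted from the minimum at the reactant end of the path; up to 0.5 kcal/mol counts as about the same. For this closure, the calculation gives a barrier of 19.7 kcal/mol in the gas phase. For acetonitrile, the conductor-like model raises the barrier by 0.4 kcal/mol; SMD raises it by 0.2 kcal/mol: both count as about the same as in the gas phase. For toluene, the conductor-like model raises the barrier by 0.2 kcal/mol; SMD lowers it by 0.2 kcal/mol: both count as about the same as in the gas phase. Between the two solvents in the conductor-like model the barrier differs by 0.2 kcal/mol, which counts as about the same. Charges are IAO charges. The labelled atoms are the alkene carbons C1 and C3 and the diene carbons C8, C6, C4 and C5 as drawn, where C5-C3 and C8-C1 form, C3-C1, C6-C8 and C5-C4 each drop to a single bond, and C4-C6 rises to a double bond. Signs aside, the labelled atoms bear about as much charge at the transition state as at the reactant end of the path. Take 100 steps computed alike whose labelled atoms bear about as much charge, signs aside, at the transition state: acetonitrile in the conductor-like model lowers the barrier in 47 of them, leaves it about the same in 35 and raises it in 18; this step is among the 35 with about the same barrier; in SMD acetonitrile leaves this step's barrier about the same.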